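Start with the groups at the reacting atoms, as you can read them off this reaction: `CO[C:9]([CH:5]=[CH2:7])=[CH2:6].c1ccc([CH:1]=[S:4])cc1>>CO[C:9]1=[CH:5][CH2:7][S:4][C@@H:1](c2ccccc2)[CH2:6]1`. Where is the substituent on the diene? C9, an inner carbon of the diene, carries a methoxy group and is bonded to the methylene end C6; C5, the other inner carbon, carries one hydrogen and is bonded to the methylene end C7. And the partner? It is thiobenzaldehyde, with C1 double-bonded to sulfur S4 and carrying a phenyl group and one hydrogen. The step drawn here, read from left to right, is a hetero-Diels-Alder reaction of a diene with a thiocarbonyl compound. Which bonds change? Two bonds form: C6-C1 joins one methylene end of the diene to the thiocarbonyl carbon, and C7-S4 joins the other methylene end to sulfur. C1-S4 drops to a single bond. C6-C9 and C5-C7 each drop to a single bond, and C9-C5 rises to a double bond. What is new in the product? It has a six-membered ring that holds S4, and C1 is now a stereocentre bearing phenyl, hydrogen, S4 and C6. Gas phase, electronic energies, barriers from the separated molecules; the geometries come from B3LYP-D3(BJ)/def2-SVP. The path computed for this step runs through the exo saddle point. From B3LYP-D3(BJ)/def2-SVP to ωB97M-V/def2-TZVP this step's barrier goes from 5.3 kcal/mol to 11.2 kcal/mol: by +5.9 kcal/mol. In its class the 148 steps computed alike have a median move of +6.1 kcal/mol; eight of ten moves range from +3.9 kcal/mol to +7.2 kcal/mol: this step lies inside that span. For a next step computed alike expect the barrier at ωB97M-V/def2-TZVP within 2.2 kcal/mol of its barrier at B3LYP-D3(BJ)/def2-SVP plus the class's median: for eight of ten or more of the counted steps the allowance was enough. The bare distance between this step's two barriers is 5.9 kcal/mol; the sum with the median, 11.4 kcal/mol, is 0.2 kcal/mol off, within the allowance. This step is itself among the 148 steps counted.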